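Both ends of this step hold the same skeleton, `[cH:1]1ncc[c:4]([CH3:9])[c:10]1-[c:2]1[cH:8]cnn2[c:5]1[cH:7]cc2-c1ccccc1`, in which a pyridine ring is joined through C10 to C2 of a fused bicycle, a six-membered ring sharing a bridgehead nitrogen with a five-membered ring. No bond forms or breaks: this is the passage of two linked aromatic rings through one plane. The moving part is the bond C10-C2, about which the pyridine ring turns against the bicycle. Both geometries and energies were produced by a neural network potential, OrbMol v2. Of the four atoms beside the axis, C5 belongs to a fused ring, C8 bears a hydrogen, C4 bears a methyl group and C1 bears a hydrogen. In the flat form C4 lines up with C8, and C1 with C5. The pyridine nitrogen is bonded to C1, and the phenyl group stands on the five-membered ring, on the carbon bonded to the bridgehead nitrogen, far from the moving bond.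

The forecaster read the contacts around the axis as a pattern akin to an ortho-tolyl group on a naphthalene, only softer, since the five-membered ring splays its hydrogen away from the axis. The methyl group was taken to push the rings well past the angle of a plain biaryl, while conjugation kept them from reaching a right angle. For the passage in question, the forecaster pictured the methyl group on C4 squeezing against the hydrogen on C8 while the hydrogen on C1 met the splayed hydrogen of the five-membered ring. The first contact was priced as a biaryl with a single ortho methyl group, and the second was added on top of it. Bond-angle bending and the conjugation regained in the flat form were then allowed to take part of that cost back. The forecaster concluded that the barrier would stay modest, with rotation fast and no stable atropisomers.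

Barriers count from the first minimum, in gas-phase electronic energy. On that scale the rotation requires a climb of 12.0 kcal/mol to the saddle point. The path began from a single starting conformer. The end lies at 0.1 kcal/mol against the start, which counts as level. The guess for the barrier, 10.0 kcal/mol, proved 2.0 kcal/mol too low. The potential approximates ωB97M-V in def2-TZVPD. The twist about C10-C2 runs from about 60° at the start to 1° in the transition structure and to about 65° at the end. The guess of 66° for the twist at the start was about 6° too wide. The dihedral angle C4-C10-C2-C5 is 179° at the transition state. H9 belongs to the methyl group on C4, and H8 sits on C8. Where C4 passes C8, H9···H8 closes to 1.94 Å in the transition state. H1 sits on C1, and H7 sits on the five-membered ring, on the carbon bonded to C5. At the transition state, where C1 meets C5, H1···H7 is down to 1.68 Å. The angle C4-C10-C2 reads 126° in the transition state, against 122° at the start and 122° at the end. At the start C10-C2 is 1.48 Å, at the saddle point 1.50 Å, at the end 1.48 Å. The passage with C4 facing C5 was not computed.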